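`C1CC[C@@:8](C2CC2)([N+:5](=[O:4])[O-:7])[CH2:2]CC1`

A nitro group and a cyclopropyl ring sit on the same carbon, C8, of a seven-membered carbon ring, and the next ring carbon, C2, is a methylene group that carries H2: `C1CC[C@@:8](C2CC2)([N+:5](=[O:4])[O-:7])[CH2:2]CC1>>[O:4]=[N:5][OH:7].C1CC[C:8](C2CC2)=[CH:2]CC1`. The step drawn here, read from left to right, is a five-centre loss of nitrous acid from a nitroalkane. C8 has no hydrogen: its four partners are two ring carbons, one carbon of the cyclopropyl ring and N5. N5 bears a formal plus charge, with O4 drawn doubly bonded to it and O7 drawn singly bonded and carrying a formal minus charge. On the way to the products, H2 passes from C2 to O7: the H2-C2 bond breaks and the H2-O7 bond forms. The C8-N5 bond breaks as well, and N5 leaves the ring carbon with both its oxygens. C2-C8 rises to a double bond. One product is nitrous acid, drawn with O4 doubly bonded to N5, O7 singly bonded to N5 and the former H2 on O7, and with no formal charges. The other is a cycloheptene whose ring double bond joins C2 to C8, with the cyclopropyl ring on C8 and one hydrogen on C2. As its zero a barrier has the reactant at its lowest located minimum; no structure was relaxed in a solvent model: each such model acts on the gas-phase geometries as they are; the level is B3LYP-D3(BJ)/def2-SVP throughout, and the kind of energy is electronic. This step's barrier is 35.9 kcal/mol in a conductor-like polarizable continuum model of acetonitrile and 36.0 kcal/mol in the SMD (solvation model based on density) continuum model of acetonitrile; the shift with the change of model is +0.1 kcal/mol. With 74 steps of this class counted, the median of the shifts is +0.4 kcal/mol, and +0.1 kcal/mol to +0.7 kcal/mol is the span of eight in ten; this step, itself counted, lies at the lower edge of that span. If a further step of this class is in question, the barrier in the conductor-like model of acetonitrile plus 0.4 kcal/mol serves as the estimate of the one in the SMD model of acetonitrile, the margin being 0.3 kcal/mol, the farthest that the span runs from its median; the margin is on the shift alone, not on how true either model is; at 0.3 kcal/mol the margin is over half of the median's 0.4 kcal/mol: the rule says which way the barrier shifts rather than how far. Carried out on this step, the rule gives 35.9 kcal/mol plus 0.4 kcal/mol, that is 36.3 kcal/mol, and the calculation in the SMD model of acetonitrile has 36.0 kcal/mol, a distance of 0.3 kcal/mol, inside the margin; had nothing been added, only 0.1 kcal/mol would lie between the two: this step is served better without the rule.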